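A: Shown `c1(Cl)c(ccc(c1)Cl)[C@H]1[N:4]([C@@H](C[C@@H]2c3c(N[C@H]12)cccc3)C(O)=O)CCC[CH2:7][Br:2]>>OC([C@@H]1C[C@@H]2c3ccccc3N[C@@H]2[C@H]([N+:4]21[CH2:7]CCC2)c1ccc(Cl)cc1Cl)=O.[Br-:2]`, the forecaster thought of the tertiary ring nitrogen N4 attacking C7 from behind, with bromide departing and a five-membered ring closing.

B: Read left to right, the step is a cyclisation in which an amine displaces bromide from its own chain.

A: The forecaster reasoned that a neutral molecule giving a cation and an anion in the gas phase should pay for that charge, and it judged this the main source of the barrier.

B: What should help the step along?

A: Bromide should be a good leaving group, and a tertiary amine should be a good nucleophile. The tether should remove entropy cost, so the forecaster expected the free barrier to lie close to the electronic one. It also judged the five-membered closure a favourable ring size.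

B: And what should work against it?

A: The forecaster expected the dichlorophenyl and carboxylic acid groups flanking N4 to reduce the donor power of that nitrogen. A quaternary centre within the fused framework should also cost energy. The forecaster reasoned that the acid proton could stabilise the departing bromide through a weak contact.

B: What geometry did it picture at the transition state?

A: The forecaster pictured the carbon-bromine bond strongly stretched. It expected the forming nitrogen-carbon bond to be fairly advanced, but clearly longer than its final value.

B: Then let us turn to the calculation.

A: The source of both geometries and energies is a neural network potential, OrbMol v2. Numbers mean gas-phase free energy (low modes treated after Grimme, 298 K, 1 atm), measured from the path's first minimum.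

B: How high does the step come out?

A: The step has a barrier of 31.3 kcal/mol. The blind forecast of 25.0 kcal/mol for the barrier turned out 6.3 kcal/mol too low. The path was followed from a single initial conformer.

B: And for the step overall?

A: Here we have a reaction energy that comes to 12.5 kcal/mol between the path's two minima, the products staying together as an ion pair.

B: How far have the two bonds changed at the saddle point?

A: Wiberg bond orders are those of GFN2-xTB. In the calculation we find N4-C7 with a bond order of 0.37 in the transition structure and C7-Br2 with a bond order of 0.50.

B: Now the lengths, with the breaking bond C7-Br2 taken up next.

A: The calculation places C7-Br2 at 1.95 Å in the path's first minimum, and beside it stands C7-Br2 at 2.58 Å at the transition state. The guess of 2.60 Å for C7-Br2 proved 0.02 Å too long.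

B: And the new bond N4-C7?

A: The optimised structures give N4-C7 of length 1.54 Å at the end of the path, beside an N4-C7 separation of 1.98 Å at the saddle. The forecast of 2.05 Å for N4-C7 ended up 0.07 Å too long. The potential approximates ωB97M-V/def2-TZVPD. The uphill reaction energy belongs to the gas phase. A polar solvent stabilises the ammonium and bromide ions, and there such a ring closure runs downhill.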